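`CCC(=O)[C:6](=[CH2:5])[CH2:8][O:4][C:1]#[N:9]>>CCC(=O)[C:6]([CH2:5][N:9]=[C:1]=[O:4])=[CH2:8]`

`COC(=O)O[C:6](=[CH2:5])[CH2:8][O:4][C:1]#[N:9]>>COC(=O)O[C:6]([CH2:5][N:9]=[C:1]=[O:4])=[CH2:8]`

Each of the two reactions drawn here, read from left to right, is a [3,3]-sigmatropic rearrangement of an allylic cyanate or thiocyanate to an isocyanate or isothiocyanate.

The two reactants differ at C6 alone: the propanoyl member carries a propanoyl group there, joined through its carbonyl carbon, and the methoxycarbonyloxy member carries a methoxycarbonyloxy group, joined through an oxygen atom. Each reactant is an allylic cyanate. C6 is double-bonded to the methylene carbon C5 and singly bonded to the methylene carbon C8; C8 holds O4, and O4 is bonded to the cyano carbon C1, which is triple-bonded to N9. In both reactions the bond N9-C5 forms and the bond O4-C8 breaks. The reacting atoms C5, C6, C8, O4, C1 and N9 form a ring of six atoms at the transition state. Along the path C6-C5 drops to a single bond, C8-C6 rises to a double bond and C1-O4 rises to a double bond, while N9-C1 drops to a double bond. The changed group sits on an atom directly next to C5, the atom that gains a bond, and directly next to C8, the atom that loses one. The products are allylic isocyanates: the isocyanate group hangs on C5, C8 is the terminal methylene carbon, and C6 still bears the group of its member.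

The energies at both levels rest on the geometries optimised at B3LYP-D3(BJ)/def2-SVP; every barrier below is an electronic energy in the gas phase; two barriers that lie 1.0 kcal/mol or less apart count as too close to call; for either member a barrier is the height above the reactant at its lowest located minimum. The barriers at M06-2X/def2-TZVP are 21.4 kcal/mol for the propanoyl member and 24.9 kcal/mol for the methoxycarbonyloxy member, a gap of 3.5 kcal/mol with the propanoyl member as the lower. For the propanoyl member the barrier at ωB97M-V/def2-TZVP is 18.7 kcal/mol, for the methoxycarbonyloxy member it is 22.0 kcal/mol; the propanoyl member's is the lower by 3.3 kcal/mol. Set against M06-2X/def2-TZVP, ωB97M-V/def2-TZVP moves the propanoyl member's barrier by -2.7 kcal/mol and the methoxycarbonyloxy member's by -2.9 kcal/mol; the methoxycarbonyloxy member's barrier less the propanoyl member's makes a gap of +3.5 kcal/mol before the change and of +3.3 kcal/mol after, a move of 0.2 kcal/mol. Among 206 counted pairs that 148 reactions of the class form, a single barrier moves by a median of 2.4 kcal/mol, the gap of a pair by a median of 0.2 kcal/mol, signs left aside; eight of ten gaps stay within 0.3 kcal/mol; counted over the 139 pairs whose gap is called at M06-2X/def2-TZVP: the same order at ωB97M-V/def2-TZVP in 134, the other order in none, too close to call in 5; the count takes in this pair too. When a further pair of the class is taken up, the estimate of the gap at ωB97M-V/def2-TZVP is the gap at M06-2X/def2-TZVP, to within 0.3 kcal/mol in eight cases of ten; a barrier by itself moves by 2.4 kcal/mol in the median, at least twice as far as a gap (0.2 kcal/mol); these numbers are on the change of level alone, not on how true either level is. With 0.2 kcal/mol, the move of this pair's gap lies within the allowance of 0.3 kcal/mol; and the order stands: the lower barrier is the propanoyl member's at M06-2X/def2-TZVP and at ωB97M-V/def2-TZVP.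

How often such an estimate holds was counted on some computed cases of the class; for further cases it may hold less often.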